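`N#Cc1ccc([SiH2:3][CH2:6][C:4]#[N:2])cc1`

I start with what is drawn. Si3 carries two hydrogens and an aryl ring with a cyano group para to silicon. C6 is a methylene carbon bonded to Si3 and to C4. C4 and N2 form a nitrile, and a second cyano group sits on the ring.

I write the step out: `N#Cc1ccc([SiH2:3][CH2:6][C:4]#[N:2])cc1>>N#Cc1ccc([SiH2:3][N:2]=[C:4]=[CH2:6])cc1`.

The step drawn here, read from left to right, is a 1,3 shift of silicon from carbon to nitrogen in alpha-silyl nitriles.

Now I read off the changes. Si3-N2 forms and Si3-C6 breaks. C6-C4 rises to a double bond. C4-N2 drops to a double bond.

How hard should that be? The forecaster pictured silicon bound to C6 and N2 at once. It reasoned that silicon should tolerate this better than carbon. The forecaster argued that the para cyano group should make silicon a better acceptor. It expected a cost from breaking the silicon-carbon bond before the silicon-nitrogen bond would be well formed.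

And the end of the step? The forecaster judged that the new silicon-nitrogen bond should be stronger than the lost silicon-carbon bond. It reasoned that giving up the nitrile should offset that gain, and that the product would lie above the reactant.

I need numbers now. The level is ωB97M-V/def2-TZVP//B3LYP-D3(BJ)/def2-SVP in the gas phase, the energies are given in electronic energy and a barrier is counted from the reactant at its lowest located minimum, unless something else is named.

I fix my starting point: the calculation gives a barrier of 51.3 kcal/mol above the reactant at its lowest located minimum, in electronic energy at ωB97M-V/def2-TZVP//B3LYP-D3(BJ)/def2-SVP in the gas phase.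

On the height of this step, the blind forecast of 36.0 kcal/mol for the barrier in electronic energy above the reactant at its lowest located minimum at ωB97M-V/def2-TZVP//B3LYP-D3(BJ)/def2-SVP in the gas phase came out 15.3 kcal/mol too low.

I move through the kinds of energy, one at a time. The first stop is a barrier of 49.9 kcal/mol above the reactant at its lowest located minimum, in electronic energy with zero-point energy at ωB97M-V/def2-TZVP//B3LYP-D3(BJ)/def2-SVP in the gas phase.

Enthalpy comes next, with a barrier of 49.7 kcal/mol above the reactant at its lowest located minimum, in enthalpy at ωB97M-V/def2-TZVP//B3LYP-D3(BJ)/def2-SVP in the gas phase.

The free energy of activation is the free-energy difference between the saddle point and the reactant, with the thermal enthalpy and entropy terms included.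

I write that one down as a barrier of 50.5 kcal/mol above the reactant at its lowest located minimum, in free energy (harmonic, 1 atm) at ωB97M-V/def2-TZVP//B3LYP-D3(BJ)/def2-SVP in the gas phase.

Treating the low modes differently yields a barrier of 50.4 kcal/mol above the reactant at its lowest located minimum, in free energy (low modes after Grimme, 1 atm) at ωB97M-V/def2-TZVP//B3LYP-D3(BJ)/def2-SVP in the gas phase.

The standard state is the last change of kind, and there I find a barrier of 50.4 kcal/mol above the reactant at its lowest located minimum, in free energy (low modes after Grimme, 1 M) at ωB97M-V/def2-TZVP//B3LYP-D3(BJ)/def2-SVP in the gas phase.

Now I keep the structures and change the method. Side by side, one set of structures, the saddle point and the minima on both sides as optimised at B3LYP-D3(BJ)/def2-SVP, gives a barrier in electronic energy above the reactant at its lowest located minimum in the gas phase of 54.6 kcal/mol at B3LYP-D3(BJ)/def2-SVP, 53.7 kcal/mol at B3LYP/6-31G(d), 49.9 kcal/mol at M06-2X/def2-TZVP and 51.3 kcal/mol at ωB97M-V/def2-TZVP.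

I check the first method against the geometry's own. Here, in electronic energy in the gas phase, the change from B3LYP-D3(BJ)/def2-SVP to B3LYP/6-31G(d)//B3LYP-D3(BJ)/def2-SVP moves the barrier, counted from the reactant at its lowest located minimum, by 0.9 kcal/mol: the two values count as about the same.

Then, in electronic energy in the gas phase, the change from B3LYP-D3(BJ)/def2-SVP to M06-2X/def2-TZVP//B3LYP-D3(BJ)/def2-SVP lowers the barrier, counted from the reactant at its lowest located minimum, by 4.7 kcal/mol.

I change the medium last, one model at a time. To begin, going from the gas phase to a conductor-like polarizable continuum model of acetonitrile at B3LYP-D3(BJ)/def2-SVP, in electronic energy, raises the barrier, counted from the reactant at its lowest located minimum, by 2.2 kcal/mol.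

With the second model of that medium, going from the gas phase to the SMD (solvation model based on density) continuum model of acetonitrile at B3LYP-D3(BJ)/def2-SVP, in electronic energy, raises the barrier, counted from the reactant at its lowest located minimum, by 2.4 kcal/mol.

I turn to the other medium, where going from the gas phase to a conductor-like polarizable continuum model of toluene at B3LYP-D3(BJ)/def2-SVP, in electronic energy, raises the barrier, counted from the reactant at its lowest located minimum, by 1.2 kcal/mol.

Its second model closes the series: going from the gas phase to the SMD (solvation model based on density) continuum model of toluene at B3LYP-D3(BJ)/def2-SVP, in electronic energy, raises the barrier, counted from the reactant at its lowest located minimum, by 1.1 kcal/mol.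

Where does the step lead? The step has a reaction energy that comes to 10.0 kcal/mol between the reactant and the product, each at its lowest located minimum, in electronic energy at ωB97M-V/def2-TZVP//B3LYP-D3(BJ)/def2-SVP in the gas phase.

The blind forecast of 6.0 kcal/mol for the reaction energy in electronic energy between the reactant and the product, each at its lowest located minimum at ωB97M-V/def2-TZVP//B3LYP-D3(BJ)/def2-SVP in the gas phase came out 4.0 kcal/mol too low.

The path itself shows a reaction energy that comes to 8.9 kcal/mol between the minima at the two ends of the path, in electronic energy at ωB97M-V/def2-TZVP//B3LYP-D3(BJ)/def2-SVP in the gas phase.

The geometry's own method gives a reaction energy that comes to 7.4 kcal/mol between the minima at the two ends of the path, in electronic energy at B3LYP-D3(BJ)/def2-SVP in the gas phase.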